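The reactant end of the path holds the two molecules of the step `CCC[C:8]#[N+:9][S-:4].C[C:7]#[C:5]C(F)F>>CCC[c:8]1[n:9][s:4][c:5](C(F)F)[c:7]1C`.

The step drawn here, read from left to right, is a 1,3-dipolar cycloaddition of a nitrile sulfide to an alkyne.

On the left, `CCC[C:8]#[N+:9][S-:4]` carries a propyl chain on C8. C8 is triply bonded to N9, which bears the positive charge, and N9 is joined to S4, which bears the negative charge. In `C[C:7]#[C:5]C(F)F` the triple bond runs between C7 and C5; C7 bears a methyl group and C5 a difluoromethyl group.

On the right stands `CCCc1nsc(C(F)F)c1C`, which holds a five-membered ring.

Two bonds form: C8-C7 and S4-C5. Read atom by atom, the ring runs C8, N9, S4, C5, C7 and back to C8. C8-N9 and C7-C5, drawn as triple bonds on the left, are ring bonds on the right. The propyl chain stays on C8, the methyl group on C7 and the difluoromethyl group on C5, and no bond inside these three groups stands among those that change.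

From here on the atoms are followed in numbers. In what comes, barriers are counted from the complex of the two partners; unless something else is named they are given in electronic energy, in the gas phase, at B3LYP-D3(BJ)/def2-SVP. Also, by bond order is meant the Wiberg bond order in the IAO basis, by charge the IAO charge.

How many stages does the path have? The path runs in one stage.

How high does the path reach? The calculation gives a barrier of 17.7 kcal/mol in electronic energy above the complex of the two partners at B3LYP-D3(BJ)/def2-SVP in the gas phase. Beside it stands a barrier of 19.2 kcal/mol in electronic energy above the complex of the two partners at ωB97M-V/def2-TZVP//B3LYP-D3(BJ)/def2-SVP in the gas phase.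

Where does the transition state lie? The transition state comes at 24% of the stretch of the path in which the bonds change, and judged by how far the bond changes have come, the transition state is early.

The atoms to look at now are C8 with C7 and S4 with C5. 25% into the stretch of the path in which the bonds change, the electronic energy at B3LYP-D3(BJ)/def2-SVP in the gas phase stands at 17.8 kcal/mol above the complex of the two partners; C8-C7 is 2.35 Å long (bond order 0.23), S4-C5 is 2.69 Å long (0.22).

Do the two new bonds change together or one after the other? S4-C5 and C8-C7 are about equally far along at the transition state. C8-C7 is half changed at 47% of the stretch of the path in which the bonds change, and S4-C5 is half changed at 50% of that stretch.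

Next the same pairs of atoms come up again, C8 with C7 and S4 with C5. 99% into the stretch of the path in which the bonds change, the electronic energy at B3LYP-D3(BJ)/def2-SVP in the gas phase stands at 54.0 kcal/mol below the complex of the two partners; C8-C7 is 1.48 Å long (bond order 1.16), S4-C5 is 1.85 Å long (1.09).

At 99% of that stretch the path is not yet at its end: the energy there lies 14.6 kcal/mol above the minimum at the product end of the path. In the calculation, the step has a -68.6 kcal/mol reaction energy in electronic energy between the minima at the two ends of the path at B3LYP-D3(BJ)/def2-SVP in the gas phase.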